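`FC(F)C[C:4]1(F)[N:9]=[N:8]1>>FC(F)C[C:4]F.[N:9]#[N:8]`

`N#CC[C:4]1([F:1])[N:9]=[N:8]1>>N#CC[C:4][F:1].[N:9]#[N:8]`

Taken from left to right as drawn, the one reaction is a loss of dinitrogen from a diazirine to a carbene and so is the other.

One group separates the two structures: the difluoromethyl member carries a difluoromethyl group where the cyano member carries a cyano group. On the left-hand side of each reaction stands a three-membered ring of C4, N8 and N9; C4 bears a fluorine atom and a methylene carbon. On the right-hand side stand two separate molecules: dinitrogen, built from N8 and N9, and a carbene at C4. In both members C4-N9 and C4-N8 break, and N9-N8, a double bond on the left-hand side, is a triple bond on the right-hand side. The changed group is bonded to the methylene carbon, one atom removed from C4, on the left-hand side and on the right-hand side alike.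

Both reaction energies are defined alike: the difference between the separate, relaxed molecules of the two sides, with the left-hand side subtracted; the structures of reactants and products were optimised once, in the gas phase, and both media use them; reaction energies are ranked with their signs, the more negative being the lower, and not ranked at 1.0 kcal/mol or less apart; what is compared throughout is the electronic reaction energy at B3LYP-D3(BJ)/def2-SVP.

In the gas phase the difluoromethyl member shows a reaction energy of 15.0 kcal/mol, the cyano member one of 12.1 kcal/mol, so that the cyano member lies 2.9 kcal/mol lower.

For the reaction energy in a conductor-like polarizable continuum model of acetonitrile the calculation returns 13.5 kcal/mol for the difluoromethyl member and 10.6 kcal/mol for the cyano member, so that the cyano member lies 2.9 kcal/mol lower.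

The cyano member's reaction energy less the difluoromethyl member's equals the energy of an exchange on paper, in which the cyano member's reaction runs forwards and the difluoromethyl member's backwards.

The difluoromethyl member's reaction energy shifts by -1.5 kcal/mol between the gas phase and the conductor-like model of acetonitrile; the cyano member's shifts by -1.5 kcal/mol; the difference is -2.9 kcal/mol both times: unchanged to the tenth.

For this class the count runs over 75 pairs, which draw on 57 reactions: by size, reaction energies shift by 1.6 kcal/mol in the median and differences change by 0.3 kcal/mol; eight in ten differences change by no more than 0.5 kcal/mol; ranking is possible in the gas phase for 55 pairs: in the conductor-like model of acetonitrile the ranking comes out the same in 53, opposite in none, too close to call in 2; this pair was itself counted.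

If the pair is a new one of this class, take the difference as it stands in the gas phase and use that value in the conductor-like model of acetonitrile: eight pairs out of ten stay within 0.5 kcal/mol; of the 55 ranked pairs the ranking survives in 53; one reaction energy alone shifts by 1.6 kcal/mol in the median, at least double the 0.3 kcal/mol of a difference; the 0.5 kcal/mol reflects how the differences scatter, not how accurate the continuum model is.

The rule holds exactly here: the difference is the same to the tenth at both settings; the cyano member stays the lower member, in the gas phase and in the conductor-like model of acetonitrile.

How often such an estimate holds was counted on some computed cases of the class; for further cases it may hold less often.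

The gas-phase reaction energies are better taken from ωB97M-V/def2-TZVP, which on the same geometries gives +8.4 kcal/mol for the difluoromethyl member and +5.9 kcal/mol for the cyano member.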